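Start at the reactant end of the path, and trust only what is drawn: `Fc1cc(F)cc([C:4]#[N+:6][N-:1][C:8](c2ccccc2)=[O:3])c1>>Fc1cc(F)cc(-[c:4]2[o:3][c:8](-c3ccccc3)[n:1][n:6]2)c1`. The step drawn here, read from left to right, is a ring closure of an N-acyl nitrile imine to a 1,3,4-oxadiazole.

Check the left side atom by atom. C4 carries the ring with the two fluorine atoms and is joined by a triple bond to N6. N6 bears the formal positive charge and is bonded to N1, which bears the formal negative charge. N1 is bonded to C8, and C8 carries the phenyl ring and a double bond to O3. Count along this chain from C4 through N6, N1 and C8 to O3: it has five atoms, with C4 at one end and O3 at the other.

Now the right side. The product holds a five-membered ring and shows no formal charges. Walk round that ring and the atoms come as C4, O3, C8, N1, N6, with the two outer rings still on C4 and C8. The left side is one molecule and so is the right, and no atom is gained or lost between them.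

As drawn, one bond forms: C4-O3. It joins the two ends of the chain. Other bonds deserve suspicion too. The new ring takes in C4-N6, drawn triple on the left, C8-O3, drawn double on the left, and N1-C8, drawn single on the left.

Energies and distances must come from the calculation. Terms first: unless something else is named, an energy here is an electronic energy at B3LYP-D3(BJ)/def2-SVP in the gas phase, and a barrier is counted from the minimum at the reactant end of the path. Charges are IAO charges and bond orders are Wiberg bond orders in the IAO basis.

Take C4-O3 itself, the one bond drawn as new. How long is it on the climb, and at what energy? At 25% of the stretch of the path in which the bonds change the electronic energy at B3LYP-D3(BJ)/def2-SVP in the gas phase is 6.2 kcal/mol above the minimum at the reactant end of the path, with C4-O3 at 2.36 Å (bond order 0.18).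

Where does the transition state lie? The transition state comes at 30% of the stretch of the path in which the bonds change.

How high does that saddle point stand? This path carries a barrier in electronic energy above the minimum at the reactant end of the path at B3LYP-D3(BJ)/def2-SVP in the gas phase that comes to 6.3 kcal/mol. Beside it stands a barrier in electronic energy above the minimum at the reactant end of the path at ωB97M-V/def2-TZVP//B3LYP-D3(BJ)/def2-SVP in the gas phase that comes to 4.9 kcal/mol.

Is that transition state early or late? Judged by how far the bond changes have come, the transition state is early. Along the path the bonds change in one stage.

Back to C4 and O3, the pair to test. What does C4-O3 show further along the stretch? At 49% of the stretch of the path in which the bonds change the electronic energy at B3LYP-D3(BJ)/def2-SVP in the gas phase is 5.0 kcal/mol above the minimum at the reactant end of the path, with C4-O3 at 2.10 Å (bond order 0.37).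

At 49% of that stretch the path is not yet at its end: the energy there lies 38.3 kcal/mol above the minimum at the product end of the path. The calculation gives a reaction energy of -33.3 kcal/mol in electronic energy between the minima at the two ends of the path at B3LYP-D3(BJ)/def2-SVP in the gas phase. On the same geometries the more reliable ωB97M-V/def2-TZVP gives this step a reaction energy of -42.4 kcal/mol.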